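In `N#Cc1ccc([N:1]=[N+:8]=[N-:7])cc1.C/[CH:2]=[CH:6]/[N+](=O)[O-]>>C[C@@H:2]1[N:7]=[N:8][N:1](c2ccc(C#N)cc2)[C@H:6]1[N+](=O)[O-]`, the azide carries the para-cyanophenyl group on N1, N7 stands bare at the far end, and N8 lies in the middle. On the alkene, C2 bears the methyl group and C6 bears the nitro group. N1-C6 and N7-C2 form as new bonds, while C6-C2 drops to a single bond and N1-N8 drops to a single bond. The product ring holds five atoms: C2, N7, N8, N1 and C6.

The step drawn here, read from left to right, is a 1,3-dipolar cycloaddition of an azide to an alkene.

The forecaster expected the nitro group to make the alkene strongly electron-poor, with its largest orbital coefficient on C2. It expected the azide to donate chiefly from N7, mistaking that atom for the nucleophilic end, which in an azide is the substituted nitrogen, N1. The forecaster reasoned that the cyano group should pull electron density from the azide and so raise the barrier. It reasoned that the methyl group on C2 should work against the same pairing. The barrier was thought to lie somewhat above that of strongly push-pull pairs. For the overall energy change, the forecaster reasoned that two pi bonds would be traded for two new bonds to carbon. It expected the loss of the azide's stabilization to count against this gain. It thought the step should release more energy than with an unactivated alkene, on the mistaken premise that the conjugation of the nitroalkene would be sacrificed only partly, when in fact it is lost entirely as C2 and C6 become saturated.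

The setting, unless another is named: electronic energy, ωB97M-V/def2-TZVP//B3LYP-D3(BJ)/def2-SVP, the gas phase, with a barrier measured from the separated molecules. The calculation finds a 19.4 kcal/mol barrier at ωB97M-V/def2-TZVP//B3LYP-D3(BJ)/def2-SVP in the gas phase, in electronic energy, above the separated molecules. On the height of this climb, the blind forecast of 18.0 kcal/mol for the barrier in electronic energy above the separated molecules at ωB97M-V/def2-TZVP//B3LYP-D3(BJ)/def2-SVP in the gas phase proved 1.4 kcal/mol too low, which counts as a hit.

Zero-point energy enters next, with a 20.5 kcal/mol barrier at ωB97M-V/def2-TZVP//B3LYP-D3(BJ)/def2-SVP in the gas phase, in electronic energy with zero-point energy, above the separated molecules. Enthalpy comes out as a 20.0 kcal/mol barrier at ωB97M-V/def2-TZVP//B3LYP-D3(BJ)/def2-SVP in the gas phase, in enthalpy, above the separated molecules. Free energy then gives a 33.6 kcal/mol barrier at ωB97M-V/def2-TZVP//B3LYP-D3(BJ)/def2-SVP in the gas phase, in free energy (harmonic, 1 atm), above the separated molecules. A separate treatment of the low modes yields a 34.6 kcal/mol barrier at ωB97M-V/def2-TZVP//B3LYP-D3(BJ)/def2-SVP in the gas phase, in free energy (low modes after Grimme, 1 atm), above the separated molecules. The standard state of a free energy names the pressure or concentration to which every species is referred. The molar standard state gives a 31.7 kcal/mol barrier at ωB97M-V/def2-TZVP//B3LYP-D3(BJ)/def2-SVP in the gas phase, in free energy (harmonic, 1 M), above the separated molecules. With the low modes after Grimme, it gives a 32.7 kcal/mol barrier at ωB97M-V/def2-TZVP//B3LYP-D3(BJ)/def2-SVP in the gas phase, in free energy (low modes after Grimme, 1 M), above the separated molecules.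

The count can also start from the complex of the two partners. From that zero, the calculation has a 24.7 kcal/mol barrier at ωB97M-V/def2-TZVP//B3LYP-D3(BJ)/def2-SVP in the gas phase, in electronic energy, above the complex of the two partners. In free energy with the low modes after Grimme, the same zero gives a 27.2 kcal/mol barrier at ωB97M-V/def2-TZVP//B3LYP-D3(BJ)/def2-SVP in the gas phase, in free energy (low modes after Grimme, 1 atm), above the complex of the two partners. How far apart do the two zeros lie? Counted from the complex of the two partners the barrier in electronic energy at B3LYP-D3(BJ)/def2-SVP in the gas phase is 7.1 kcal/mol higher than counted from the separated molecules. The depth of the complex is no sharp number here: in a double-zeta basis close partners borrow each other's basis functions, and that lowers both the complex and the transition state by a few kcal/mol against the separated molecules.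

The path ends with a -25.6 kcal/mol reaction energy at ωB97M-V/def2-TZVP//B3LYP-D3(BJ)/def2-SVP in the gas phase, in electronic energy, between the minima at the two ends of the path. The geometry method gives a -20.6 kcal/mol reaction energy at B3LYP-D3(BJ)/def2-SVP in the gas phase, in electronic energy, between the minima at the two ends of the path. The two sides as separate molecules show a -31.3 kcal/mol reaction energy at ωB97M-V/def2-TZVP//B3LYP-D3(BJ)/def2-SVP in the gas phase, in electronic energy, between the separate, relaxed molecules of the two sides. The blind forecast of -26.0 kcal/mol for the reaction energy in electronic energy between the separate, relaxed molecules of the two sides at ωB97M-V/def2-TZVP//B3LYP-D3(BJ)/def2-SVP in the gas phase proved 5.3 kcal/mol too high.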